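Question: which number is "the barrier" of this step, given that one saddle point can be quoted in several ways?

In `FC(F)[C:5]#[N+:3][S-:1]`, C5 carries a difluoromethyl group and is joined by a triple bond to N3, which bears a formal positive charge, while S1 on N3 bears a formal negative charge. In `C[C:7](C)=[N:2]CC#N`, C7 carries two methyl groups and is joined by a double bond to N2, which carries a cyanomethyl group. The product is `C[C:7]1(C)[C:5](C(F)F)=[N:3][S:1][N:2]1CC#N`, and it holds a five-membered ring. Two bonds form, C5-C7 and S1-N2. C7-N2 drops to a single bond. C5-N3 is triple on the left and double on the right.

As drawn, from left to right, this step is a 1,3-dipolar cycloaddition of a nitrile sulfide to an imine. This way round is computed here as a rival to the other one; whether partners of these two kinds take it in an experiment is not said here.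

Two things are open. How high is the saddle point in each kind of energy? And from which zero is it counted?

Energies are given in electronic energy at ωB97M-V/def2-TZVP//B3LYP-D3(BJ)/def2-SVP in the gas phase, unless something else is named, and a barrier is counted from the separated molecules. The calculation starts the ladder with a barrier in electronic energy above the separated molecules at ωB97M-V/def2-TZVP//B3LYP-D3(BJ)/def2-SVP in the gas phase that comes to 13.3 kcal/mol. The next rung is a barrier in electronic energy with zero-point energy above the separated molecules at ωB97M-V/def2-TZVP//B3LYP-D3(BJ)/def2-SVP in the gas phase that comes to 14.7 kcal/mol. Beyond it stands a barrier in enthalpy above the separated molecules at ωB97M-V/def2-TZVP//B3LYP-D3(BJ)/def2-SVP in the gas phase that comes to 13.9 kcal/mol. The step onto the free-energy scale brings a barrier in free energy (harmonic, 1 atm) above the separated molecules at ωB97M-V/def2-TZVP//B3LYP-D3(BJ)/def2-SVP in the gas phase that comes to 29.5 kcal/mol. A different treatment of the low modes gives a barrier in free energy (low modes after Grimme, 1 atm) above the separated molecules at ωB97M-V/def2-TZVP//B3LYP-D3(BJ)/def2-SVP in the gas phase that comes to 29.4 kcal/mol.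

The standard state of a dissolved species is a reference concentration in place of a reference pressure, and a free energy refers every species to it. On that reference the saddle point carries a barrier in free energy (harmonic, 1 M) above the separated molecules at ωB97M-V/def2-TZVP//B3LYP-D3(BJ)/def2-SVP in the gas phase that comes to 27.6 kcal/mol. With the low modes treated as before, the figure is a barrier in free energy (low modes after Grimme, 1 M) above the separated molecules at ωB97M-V/def2-TZVP//B3LYP-D3(BJ)/def2-SVP in the gas phase that comes to 27.5 kcal/mol.

From where else can the count start? The two partners also form a complex, and that minimum is a zero of its own. Counted from there, the calculation has a barrier in electronic energy above the complex of the two partners at ωB97M-V/def2-TZVP//B3LYP-D3(BJ)/def2-SVP in the gas phase that comes to 21.9 kcal/mol. The same zero carries a barrier in free energy (low modes after Grimme, 1 atm) above the complex of the two partners at ωB97M-V/def2-TZVP//B3LYP-D3(BJ)/def2-SVP in the gas phase that comes to 24.4 kcal/mol.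

The gap between the two zeros can also be stated at the level of the geometry. Counted from the complex of the two partners the barrier in electronic energy at B3LYP-D3(BJ)/def2-SVP in the gas phase is 12.2 kcal/mol higher than counted from the separated molecules. Keep basis-set superposition in mind: with a double-zeta basis, partners that sit close use each other's basis functions, so the complex and the saddle point both come out a few kcal/mol too low relative to the separated molecules.

Where does the step lead? The path shows a -21.0 kcal/mol reaction energy in electronic energy between the minima at the two ends of the path at B3LYP-D3(BJ)/def2-SVP in the gas phase. It also shows a -33.1 kcal/mol reaction energy in electronic energy between the minima at the two ends of the path at ωB97M-V/def2-TZVP//B3LYP-D3(BJ)/def2-SVP in the gas phase.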